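Given `CC(C)(CO)c1ccc(CNC(=O)c2ccc(Oc3ccc(Cl)cc3)cc2)[c:2]c1OC[CH:3]=[CH2:6]>>CC(C)(CO)c1ccc(CNC(=O)c2ccc(Oc3ccc(Cl)cc3)cc2)[c:2]2c1OC[CH:3][CH2:6]2`, how close do C2 and C6 stand at the saddle point, and how high is the barrier to this step?

The drawing shows a closure of a six-membered ring by an aryl radical at an allyl group.

The answer begins with the reactant. C2 is the aryl carbon with the open valence. One of its ring neighbours carries the side chain with the amide group. The other carries the ether oxygen, and that oxygen is joined through a methylene group to C3. C3 is double-bonded to the terminal carbon C6. The ring carbon next to the ether carbon bears a quaternary carbon with two methyl groups and a hydroxymethyl group.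

Between the two drawn structures, C6-C2 forms, and a ring closes. C6-C3 turns into a single bond, and the open valence is drawn on C3 in the product.

How long is the forming bond at the saddle point, and how long is the carbon-carbon double bond there? The transition state has C6-C2 of length 2.27 Å in the transition state and C6-C3 at 1.35 Å in the transition state. For the double bond, the reactant has a C6-C3 separation of 1.32 Å at the reactant end of the path. The product has a C6-C3 distance of 1.49 Å at the path's product end and C6-C2 at 1.51 Å at the product end of the path.

What remains is the energy of the step. For these energies, barriers start from the starting minimum, in gas-phase free energy (low modes treated after Grimme, 298 K, 1 atm). Both energies and geometries rest on the neural network potential OrbMol v2. The computation shows a 10.1 kcal/mol barrier for this ring closure. For the step as a whole there is a reaction energy that comes to -32.4 kcal/mol from the first minimum to the last. The barrier is that of one initial conformer. The potential was built to copy ωB97M-V/def2-TZVPD.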